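`C[C@H](Cc1ccccc1)[c:4]1[n:3][s:2][c:7](=O)[o:9]1`

On C4 of a five-membered ring sits a secondary alkyl group: its attached carbon, a stereocentre, bears a methyl group, a benzyl group and one hydrogen. The reaction as drawn is `C[C@H](Cc1ccccc1)[c:4]1[n:3][s:2][c:7](=O)[o:9]1>>C[C@H](Cc1ccccc1)[C:4]#[N+:3][S-:2].O=[C:7]=[O:9]`. The step drawn here, read from left to right, is a loss of carbon dioxide from a 1,3,4-oxathiazol-2-one to a nitrile sulfide. The ring of the reactant `C[C@H](Cc1ccccc1)[c:4]1[n:3][s:2][c:7](=O)[o:9]1` runs through C4, N3, S2, C7 and O9, and the bond from O9 back to C4 closes it. C4 carries the alkyl group and has N3 and O9 as its ring neighbours. N3 and S2 bear no substituent, and they link C4 to C7 through the ring. C7 carries an exocyclic carbonyl oxygen and has S2 and O9 as its ring neighbours. Two bonds break, C4-O9 and S2-C7, and the ring opens at both. The five ring atoms fall into two fragments: C7 and O9 leave with the exocyclic oxygen, while C4, N3 and S2 remain joined as a chain. No bond forms between atoms that were apart in the reactant. C7-O9 rises to a double bond in `O=[C:7]=[O:9]`, where C7 now bears two doubly bonded oxygens. In `C[C@@H]([C:4]#[N+:3][S-:2])Cc1ccccc1`, C4-N3 is a triple bond, C4 bears the alkyl group, N3 carries a formal positive charge, and S2, now terminal, carries a formal negative charge. The stereocentre lies outside the bonds that change, and its configuration as drawn is the same on both sides. Barriers from the reactant at its lowest located minimum, in electronic energy, in the gas phase, on geometries optimised at B3LYP-D3(BJ)/def2-SVP. The barrier of this step: 33.2 kcal/mol at B3LYP-D3(BJ)/def2-SVP; 40.0 kcal/mol at ωB97M-V/def2-TZVP; the move, +6.8 kcal/mol. For that change the class's median is +7.5 kcal/mol over 97 steps computed alike; eight of ten lie between +6.5 kcal/mol and +8.0 kcal/mol; this step lies inside that span. What to allow for on a next step of this class computed alike: 1.0 kcal/mol around the barrier at B3LYP-D3(BJ)/def2-SVP with the class's median added, as in eight of ten or more of these steps. For this step too the sum came within the allowance: 40.7 kcal/mol, 0.7 kcal/mol from its barrier at ωB97M-V/def2-TZVP.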